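`CC[N:2]=[N+:7]=[N-:3].COB(OC)[C:8]#[CH:9]`

I start with the ring. Five atoms take part: N2, N7 and N3 from one molecule, C8 and C9 from the other. I walk round it once: N2, N7, N3, C8, C9, and back to N2. That is the ring of reacting atoms at the transition state.

Now the molecules. The azide is `CC[N:2]=[N+:7]=[N-:3]`. N2 carries the ethyl group. N7 sits in the middle and bears the formal positive charge. N3 is the terminal nitrogen and bears the formal negative charge. The alkyne is `COB(OC)[C:8]#[CH:9]`. C8 carries the boron atom with its two methoxy groups. C9 carries only a hydrogen. The product is `CC[n:2]1[n:7][n:3][c:8](B(OC)OC)[cH:9]1`, a ring of five atoms as drawn, with the ethyl group still on N2 and the boron group still on C8.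

I list the bonds. N2-C9 forms. N3-C8 forms. Those are the two new bonds. The bonds N2-N7, N7-N3 and C9-C8 stay in place and become part of the new ring. I leave those three aside and keep my eye on the two new bonds.

My questions are these. Where do the atoms stand near the start of the stretch in which the bonds change? Where on that stretch does the transition state lie? How high is the barrier? At which point is each new bond half changed? And what do the two new bonds look like near the product end?

I need conventions before any number. On the bookkeeping of bonds, charges are IAO charges and bond orders are Wiberg bond orders in the IAO basis. On the energies, energies are given in electronic energy at B3LYP-D3(BJ)/def2-SVP in the gas phase, unless something else is named, and a barrier is counted from the complex of the two partners.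

I begin at the reactant end. I look at the two gaps, the one from N2 to C9 and the one from N3 to C8. In the calculation, 4% into the stretch of the path in which the bonds change, the electronic energy at B3LYP-D3(BJ)/def2-SVP in the gas phase stands at 10.4 kcal/mol above the complex of the two partners; N2-C9 is 2.37 Å long (bond order 0.10), N3-C8 is 2.62 Å long (0.06).

Next I want the top of the path. As for its place, the transition state lies at 30% of the stretch of the path in which the bonds change. As a verdict on that place, judged by how far the bond changes have come, the transition state is early. The height at that top comes out as a 16.3 kcal/mol barrier in electronic energy above the complex of the two partners at B3LYP-D3(BJ)/def2-SVP in the gas phase. On the same geometry, a second method yields a 20.5 kcal/mol barrier in electronic energy above the complex of the two partners at ωB97M-V/def2-TZVP//B3LYP-D3(BJ)/def2-SVP in the gas phase.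

Is there any stop on the way? According to the computed profile, the path has a single stage.

Now the two new bonds, each on its own. For the bond at the carbon that bears hydrogen, N2-C9 is half changed at 49% of the stretch of the path in which the bonds change. For the bond at the carbon that bears boron, N3-C8 is half changed at 59% of that stretch.

I move on to the product end. What remains to look at is the same pair of distances, now inside a ring that is all but closed. At the far end, 96% into the stretch of the path in which the bonds change, the electronic energy at B3LYP-D3(BJ)/def2-SVP in the gas phase stands at 49.7 kcal/mol below the complex of the two partners; N2-C9 is 1.40 Å long (bond order 1.20), N3-C8 is 1.47 Å long (1.20).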